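What happens when this imine with a vinyl group meets this diamine, and how high is the barrier of the step?

Start with the drawing, `[H]/N=[C:4](/C)[CH:5]=C.CC(N)[NH2:9]>>[H]/N=[C:4](/C)[NH:9]C(C)N.C=[CH2:5]`, and with the groups on the reacting atoms: C4 is the imine carbon, with a methyl group on it, a double bond to a nitrogen that bears one hydrogen, and C5 as its third neighbour. The bonds that change in this step: a carbon-hydrogen bond forms, a carbon-nitrogen bond forms, a carbon-carbon bond breaks and a hydrogen-nitrogen bond breaks; the members of its class, steps that start from two molecules, drawn from a public data set and recomputed here, share this pattern. Membership goes by the changing bonds and by which of them share an atom, not by what else the molecules bear; the largest member has 10 non-hydrogen atoms.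

The imine is an open chain of four carbons, and C5 is the inner carbon of its vinyl group, with one hydrogen and a double bond to a methylene end. The diamine carries both of its amino groups on one carbon, which also bears a methyl group and a hydrogen. N9 is the nitrogen of one of those amino groups, and H9 is one of its two hydrogens. Between the two molecules, N9-H9 breaks and H9-C5 forms at the vinyl carbon. C4-C5 breaks and N9-C4 forms at the imine carbon. At the saddle point the reacting atoms form a ring of four atoms. One product has the new bond N9-C4: C4 now bears two nitrogens beside its methyl group, and N9 bears C4, one hydrogen and the carbon of the diamine. The other product is ethene, in which C5 bears the former H9.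

In this class two molecules meet at the saddle point; its barriers here are measured from the separated molecules, at B3LYP-D3(BJ)/def2-SVP, on that level's own geometries and harmonic frequencies, each gas ideal at 1 atm, 298.15 K. From electronic to Gibbs free energy a barrier adds three changes: zero-point energy, thermal enthalpy, and entropy times minus the temperature. The electronic barrier of this step, 71.4 kcal/mol, becomes 81.6 kcal/mol in free energy: the correction amounts to +10.2 kcal/mol. By itself the entropy term is +12.3 kcal/mol: two molecules that moved freely are one unit at the saddle point, and that motion is now vibration. Among 88 steps of this class the correction runs from +8.3 kcal/mol to +11.2 kcal/mol in four cases of five, with +9.7 kcal/mol as its median; the step told here lies inside that range. To estimate a further step of this class, add 9.7 kcal/mol to its electronic barrier and expect to be within 1.5 kcal/mol, as for at least four in five counted steps. 71.4 kcal/mol plus 9.7 kcal/mol makes 81.1 kcal/mol; computed: 81.6 kcal/mol; the gap, 0.5 kcal/mol, lies inside the margin.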